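Which bonds have to be made and which broken in `C[c:7]1[n:4][cH:1][cH:3][n:8][n:2]1.CS[C:10](C)=[CH2:11]>>CS[C@@:10]1(C)[C@:7]2(C)[N:4]=[CH:1][C@@H:3]([N:8]=[N:2]2)[CH2:11]1`? C7-C10 and C3-C11 are the two new bonds. Each joins a carbon of the six-membered ring to a carbon of the alkene: C7 carries a methyl group, C10 carries a methylthio group and a methyl group, and C11 is the methylene end. No bond breaks outright as drawn. Each of C10-C11, C7-N2, N8-C3, C7-N4 and C1-C3 drops to a single bond. N2-N8 rises to a double bond, and N4-C1 rises to a double bond. As drawn, from left to right, this step is a Diels-Alder reaction of an azine with an alkene.

What does this change of bonds cost on the way to its saddle point, and where does the product end up? How far does each answer depend on the level at which the question is put? A sceptic asks first where the structures come from. The saddle point and the minima on both sides were optimised at B3LYP-D3(BJ)/def2-SVP, and each other level is a single point on those geometries. The level is B3LYP-D3(BJ)/def2-SVP in the gas phase and the energies are given in electronic energy, unless something else is named; a barrier is counted from the separated molecules.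

The opening number belongs to the geometry's own level: the calculation finds a barrier in electronic energy above the separated molecules at B3LYP-D3(BJ)/def2-SVP in the gas phase that comes to 17.4 kcal/mol. Is that number tied to its basis set? Keeping to the same functional, the second basis set on those geometries yields a barrier in electronic energy above the separated molecules at B3LYP-D3(BJ)/def2-TZVP//B3LYP-D3(BJ)/def2-SVP in the gas phase that comes to 22.6 kcal/mol. What of a second functional on the original basis set? On the same geometries it returns a barrier in electronic energy above the separated molecules at ωB97X-D/def2-SVP//B3LYP-D3(BJ)/def2-SVP in the gas phase that comes to 21.3 kcal/mol. With both exchanged, the same geometries carry a barrier in electronic energy above the separated molecules at ωB97X-D/def2-TZVP//B3LYP-D3(BJ)/def2-SVP in the gas phase that comes to 26.0 kcal/mol.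

Now the other end of the step: where does the product stand against the reactants? The geometry's own level has a reaction energy in electronic energy between the separate, relaxed molecules of the two sides at B3LYP-D3(BJ)/def2-SVP in the gas phase that comes to -9.7 kcal/mol. The second basis set brings a reaction energy in electronic energy between the separate, relaxed molecules of the two sides at B3LYP-D3(BJ)/def2-TZVP//B3LYP-D3(BJ)/def2-SVP in the gas phase that comes to -2.6 kcal/mol. The second functional brings a reaction energy in electronic energy between the separate, relaxed molecules of the two sides at ωB97X-D/def2-SVP//B3LYP-D3(BJ)/def2-SVP in the gas phase that comes to -14.5 kcal/mol. With both exchanged, there stands a reaction energy in electronic energy between the separate, relaxed molecules of the two sides at ωB97X-D/def2-TZVP//B3LYP-D3(BJ)/def2-SVP in the gas phase that comes to -8.2 kcal/mol.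

One question remains: how wide is the gap from each level to the geometry's own, barrier by barrier? Take the second basis set: set against B3LYP-D3(BJ)/def2-SVP, B3LYP-D3(BJ)/def2-TZVP//B3LYP-D3(BJ)/def2-SVP raises the barrier, counted from the separated molecules, by 5.2 kcal/mol, both in electronic energy in the gas phase. Then the second functional: set against B3LYP-D3(BJ)/def2-SVP, ωB97X-D/def2-SVP//B3LYP-D3(BJ)/def2-SVP raises the barrier, counted from the separated molecules, by 3.9 kcal/mol, both in electronic energy in the gas phase. And with both exchanged, set against B3LYP-D3(BJ)/def2-SVP, ωB97X-D/def2-TZVP//B3LYP-D3(BJ)/def2-SVP raises the barrier, counted from the separated molecules, by 8.6 kcal/mol, both in electronic energy in the gas phase.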